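`[NH:8]=[CH2:9].C#[C:1][CH:6](C)[OH:5]`

Six reacting atoms, C1, C6, O5, H5, N8 and C9, make up the ring in which the bonds change at the saddle point of this step: `[NH:8]=[CH2:9].C#[C:1][CH:6](C)[OH:5]>>C[CH:6]=[O:5].C#[C:1][CH2:9][NH2:8]`. What changes in this step is this: a carbon-carbon bond forms, a hydrogen-nitrogen bond forms, a carbon-carbon bond breaks, a hydrogen-oxygen bond breaks, a carbon-oxygen single bond becomes a double bond and a carbon-nitrogen double bond becomes a single bond; the class of this step holds steps that start from two molecules, taken from a public data set and computed anew, that share one pattern of such changes with it. The sorting looks at the changing bonds and at which of them share an atom, at nothing beyond in the molecules; the members hold up to 10 non-hydrogen atoms. The imine is methanimine, `[NH:8]=[CH2:9]`: C9 is a methylene end with two hydrogens, and N8 carries one hydrogen of its own. The alcohol is `C#[C:1][CH:6](C)[OH:5]`: C6 carries a methyl group, one hydrogen, the hydroxyl oxygen O5 and the ethynyl group, and it is joined to that group at C1, the inner carbon of the triple bond. From C1 the triple bond runs to a terminal carbon with one hydrogen. H5 is the hydroxyl hydrogen on O5. The ethynyl group changes carbon: C1-C6 breaks and C9-C1 forms, which puts C1 on C9 in place of C6. The hydroxyl hydrogen changes heteroatom: H5-O5 breaks and N8-H5 forms. C6-O5 rises to a double bond, and C9-N8 drops to a single bond. The products are acetaldehyde, `C[CH:6]=[O:5]`, in which C6 bears the methyl group, one hydrogen and a double bond to O5, and propargylamine, `C#[C:1][CH2:9][NH2:8]`, in which C9 now bears C1, N8 and two hydrogens, and N8 bears two hydrogens, one of them the former H5. The two barriers are taken from the separated molecules; one level serves throughout, B3LYP-D3(BJ)/def2-SVP, for geometries and harmonic frequencies too; free energies are for ideal gases at 1 atm each, 298.15 K; in this class two molecules meet at the saddle point. To reach a free energy of activation the electronic barrier is corrected for zero-point energy, for thermal enthalpy and, through minus the temperature times its change, for entropy. The electronic barrier of this step, 28.2 kcal/mol, becomes 39.4 kcal/mol in free energy: the correction amounts to +11.2 kcal/mol. Taken alone the entropy term amounts to +12.9 kcal/mol; joining two freely moving molecules into one unit at the saddle point trades translation and rotation for vibration. The class is counted over 129 steps: their median correction is +11.1 kcal/mol, and four in five of them fall between +9.9 kcal/mol and +12.4 kcal/mol; the step told here lies inside that range. Adding 11.1 kcal/mol to the electronic barrier of each of these steps gave the one in free energy to within 1.3 kcal/mol in at least four cases in five: the margin to keep. Checked on this step itself: 39.3 kcal/mol from the rule, 39.4 kcal/mol from the calculation, a distance of 0.1 kcal/mol, inside the margin. This step's electronic barrier is better taken from ωB97M-V/def2-TZVP, which on the same geometries gives 40.4 kcal/mol.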